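What can be read off the drawing before any number is asked for? The reactant `[H]/[N:8]=[C:7](N)\[N:2]=[N:6]\N(C)C` is an open chain. N8 is an imine nitrogen that carries one hydrogen and is doubly bonded to C7. C7 bears an amino group and is singly bonded to N2. N2 is doubly bonded to N6, and N6 carries a dimethylamino group. The product `CN(C)[n:6]1[nH:8][c:7](N)[n:2]1` contains a ring of four atoms: N6, N8, C7 and N2. A ring of that kind needs one new bond, and N6-N8 forms. The hydrogen stays on N8 in both drawings, and both amino groups stay where they were.

What would somebody say who had only these drawings? The forecaster reasoned that no hydrogen moves and that nothing else has to happen around the bond-forming event, so the path should pass through a single transition state. The forecaster judged the small ring with three neighbouring nitrogens to be costly, and it reasoned that the open conjugated chain should be comfortable with its two amino groups. The forecaster concluded that the closure should cost energy, and it inferred that the transition state should therefore look like the ring. The forecaster thought that the chain would have to give up its conjugation to bring its ends together, so the barrier was expected to be large.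

Each of these claims needs a number. Two conventions have to be settled beforehand. On the energies, the level is B3LYP-D3(BJ)/def2-SVP in the gas phase and the energies are given in electronic energy, unless something else is named; a barrier is counted from the minimum at the reactant end of the path. On the bonds, by bond order is meant the Wiberg bond order in the IAO basis, by charge the IAO charge.

Now the path can be walked from the reactant end. What has to be known in the middle of the stretch is how close the two chain ends stand and what that costs. The calculation gives this answer for the midway point: 50% into the stretch of the path in which the bonds change, the electronic energy at B3LYP-D3(BJ)/def2-SVP in the gas phase stands at 51.9 kcal/mol above the minimum at the reactant end of the path; N6-N8 is 2.06 Å long (bond order 0.43).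

The next thing to ask is where the top of the path lies. According to the calculation, the transition state lies at 69% of the stretch of the path in which the bonds change. On the position of the saddle point: the blind forecast that the transition state would be late holds: judged by how far the bond changes have come, the transition state is late.

How high is that top? The calculation gives a barrier of 53.6 kcal/mol in electronic energy above the minimum at the reactant end of the path at B3LYP-D3(BJ)/def2-SVP in the gas phase. A sceptic asks for a second opinion on the same geometry, and there the calculation gives a barrier of 53.2 kcal/mol in electronic energy above the minimum at the reactant end of the path at ωB97M-V/def2-TZVP//B3LYP-D3(BJ)/def2-SVP in the gas phase. On the height: the blind forecast of 45.0 kcal/mol for the barrier in electronic energy above the minimum at the reactant end of the path at B3LYP-D3(BJ)/def2-SVP in the gas phase lies 8.6 kcal/mol under the calculated value.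

What remains to be known is the state of the ring and the energy at the end of the stretch. The calculation gives the following for the closing ring: 99% into the stretch of the path in which the bonds change, the electronic energy at B3LYP-D3(BJ)/def2-SVP in the gas phase stands at 51.8 kcal/mol above the minimum at the reactant end of the path; N6-N8 is 1.61 Å long (bond order 0.83).

Is there any further stop between the chain and the ring? On the shape of the path: the blind forecast that the path would run in one stage holds: the path runs in one stage.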